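I look at the drawn molecules. `[CH:5]#[N+:1][S-:3]` is a chain of three heavy atoms: C5 carries one hydrogen, N1 stands in the middle with a formal plus charge, and S3 at the other end has a formal minus charge. The other partner, `C[CH:7]=[CH2:2]`, has a methyl group on C7, and C2 is a methylene end.

Now the product, `C[C@@H:7]1[S:3][N:1]=[CH:5][CH2:2]1`. It is a five-membered ring of C7, S3, N1, C5 and C2, and the methyl group stays on C7. Two bonds form: C5-C2 closes one side of the ring, S3-C7 the other. C2-C7 drops to a single bond. C5-N1 is drawn triple on the left and double on the right.

One saddle point lies between these minima. The saddle point and the minima on both sides were optimised at B3LYP-D3(BJ)/def2-SVP in gas phase. Every other level I take up is a single point on those geometries. I write down my questions. How high is the barrier at each level? What is the reaction energy at each? How far does each barrier lie from the one at the geometry's own level?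

I fix the convention now. Unless something else is named, an energy here is an electronic energy at B3LYP-D3(BJ)/def2-SVP in the gas phase, and a barrier is counted from the separated molecules.

I begin where the structures were optimised. The saddle point there carries a barrier of 4.4 kcal/mol in electronic energy above the separated molecules at B3LYP-D3(BJ)/def2-SVP in the gas phase. I take the next name. On those geometries it gives a barrier of 9.4 kcal/mol in electronic energy above the separated molecules at B3LYP/6-31G(d)//B3LYP-D3(BJ)/def2-SVP in the gas phase.

Then comes a pair of levels that share a name and differ in basis set. The first of this pair gives a barrier of 8.6 kcal/mol in electronic energy above the separated molecules at M06-2X/6-311+G(d,p)//B3LYP-D3(BJ)/def2-SVP in the gas phase. The second gives a barrier of 9.7 kcal/mol in electronic energy above the separated molecules at M06-2X/def2-TZVP//B3LYP-D3(BJ)/def2-SVP in the gas phase.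

Two names remain. I note a barrier of 8.0 kcal/mol in electronic energy above the separated molecules at ωB97X-D/def2-SVP//B3LYP-D3(BJ)/def2-SVP in the gas phase. Beside it I note a barrier of 9.1 kcal/mol in electronic energy above the separated molecules at ωB97M-V/def2-TZVP//B3LYP-D3(BJ)/def2-SVP in the gas phase.

Now the product side, in the same order. I start with a reaction energy in electronic energy between the separate, relaxed molecules of the two sides at B3LYP-D3(BJ)/def2-SVP in the gas phase that comes to -47.4 kcal/mol. Next stands a reaction energy in electronic energy between the separate, relaxed molecules of the two sides at B3LYP/6-31G(d)//B3LYP-D3(BJ)/def2-SVP in the gas phase that comes to -43.8 kcal/mol. The pair of the same name brings a reaction energy in electronic energy between the separate, relaxed molecules of the two sides at M06-2X/6-311+G(d,p)//B3LYP-D3(BJ)/def2-SVP in the gas phase that comes to -50.5 kcal/mol, and then a reaction energy in electronic energy between the separate, relaxed molecules of the two sides at M06-2X/def2-TZVP//B3LYP-D3(BJ)/def2-SVP in the gas phase that comes to -49.5 kcal/mol. The last two entries on my list are a reaction energy in electronic energy between the separate, relaxed molecules of the two sides at ωB97X-D/def2-SVP//B3LYP-D3(BJ)/def2-SVP in the gas phase that comes to -53.5 kcal/mol and a reaction energy in electronic energy between the separate, relaxed molecules of the two sides at ωB97M-V/def2-TZVP//B3LYP-D3(BJ)/def2-SVP in the gas phase that comes to -54.1 kcal/mol.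

One question is left: the distance of each barrier from the geometry's own level. I go through the names once more, in the order I used. In electronic energy in the gas phase, the change from B3LYP-D3(BJ)/def2-SVP to B3LYP/6-31G(d)//B3LYP-D3(BJ)/def2-SVP raises the barrier, counted from the separated molecules, by 5.1 kcal/mol. I turn to the pair. In electronic energy in the gas phase, the change from B3LYP-D3(BJ)/def2-SVP to M06-2X/6-311+G(d,p)//B3LYP-D3(BJ)/def2-SVP raises the barrier, counted from the separated molecules, by 4.3 kcal/mol. For the second of the pair, in electronic energy in the gas phase, the change from B3LYP-D3(BJ)/def2-SVP to M06-2X/def2-TZVP//B3LYP-D3(BJ)/def2-SVP raises the barrier, counted from the separated molecules, by 5.4 kcal/mol. Two names remain. In electronic energy in the gas phase, the change from B3LYP-D3(BJ)/def2-SVP to ωB97X-D/def2-SVP//B3LYP-D3(BJ)/def2-SVP raises the barrier, counted from the separated molecules, by 3.7 kcal/mol. I close the list with the last of them. In electronic energy in the gas phase, the change from B3LYP-D3(BJ)/def2-SVP to ωB97M-V/def2-TZVP//B3LYP-D3(BJ)/def2-SVP raises the barrier, counted from the separated molecules, by 4.8 kcal/mol.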